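A four-membered arrangement: that was the forecaster's first thought on seeing `C=C(O)[C:4]([O:5][CH:6]=C)=[CH2:3]>>C=C(O)[C:4](=[O:5])[CH2:3][CH:6]=C`. The forecaster reasoned that the four reacting atoms would have to crowd into a small ring at the transition state. It reasoned that a shift of this kind could not go smoothly with good orbital overlap all round. The migrating carbon was expected to be attached only weakly to either partner. So the forecaster expected both partial bonds to be long, and it expected the forming one to be the longer of the two.

I keep going with its reasoning. The forecaster mistakenly thought that the enol group next to the reacting carbon would spread out whatever charge or spin builds up; that group sits on C4, the middle atom of the allyl-like C3-C4-O5 unit, and so is only cross-conjugated. It thought that the vinyl group could carry some spin too. The forecaster judged that this help would not remove the basic cost of a four-centre geometry. The barrier should therefore be high, in its view above that of an ordinary six-centre rearrangement.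

Then the position. The forecaster thought that the ketone product would be the more stable side. It reasoned that this would pull the transition state toward the reactant, but that the weak attachment of the migrating carbon would count for more. It pictured the breaking bond as partly gone and the forming bond as partly made to about the same degree. The transition state was expected to be central.

Now I read the structures myself. The reactant is `C=C(O)[C:4]([O:5][CH:6]=C)=[CH2:3]`. The product is `C=C(O)[C:4](=[O:5])[CH2:3][CH:6]=C`. C6 is the inner carbon of the vinyl group on oxygen. C6-O5 breaks. C6-C3 forms. C4-C3 drops to a single bond. C4-O5 rises to a double bond. The ring of reacting atoms is C3, C4, O5, C6. That makes four atoms. Good.

What does the saddle point look like? The calculation gives lengths of 1.73 Å for C6-O5 and 2.01 Å for C6-C3 at the transition state. I note that down and turn to how much bonding sits in those distances. I need a convention for that: bond orders are Wiberg bond orders in the IAO basis and charges are IAO charges, at B3LYP-D3(BJ)/def2-SVP on the data set's geometries. The migrating carbon shows a C6-O5 bond order of 0.56 at the transition state and a C6-C3 bond order of 0.51. The backbone of the ring shows a C4-C3 bond order of 1.28 and a C4-O5 bond order of 1.37. On how far each has come: C6-O5 has made 46% of its change in bond order, and C6-C3 has made 50% of its change in bond order. Side by side: C6-C3 and C6-O5 are about equally far along at the transition state. Where does the charge sit? The calculation puts a charge of 0.06 e on C6 at the transition state, a charge of -0.41 e on C3 and a charge of -0.35 e on O5.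

Now the energies. I fix the convention before anything else: energies are given in electronic energy at B3LYP-D3/TZVP in the gas phase, unless something else is named, and a barrier is counted from the reactant as the data set optimised it on its own. The RGD1 data set reports no path followed from this saddle point at a DFT level; it assigned the saddle point to this reaction with a trained classifier; the energies, at B3LYP-D3/TZVP, are the set's own, and the bond orders and charges are ours, at B3LYP-D3(BJ)/def2-SVP on the set's geometries. The data set lists this step in the opposite direction: the side told here as the reactant is the one that it lists as the product, and the barrier told here is counted from the data set's own energies of the saddle point and of that side.

How high is the climb? The calculation gives a barrier of 62.9 kcal/mol in electronic energy at B3LYP-D3/TZVP in the gas phase (above the reactant as the data set optimised it on its own). What separates the two sides? The calculation gives a -16.6 kcal/mol reaction energy in electronic energy at B3LYP-D3/TZVP in the gas phase (between the molecules of the two sides, each as the data set optimised it on its own). For the way back it gives a reverse barrier of 79.4 kcal/mol in electronic energy at B3LYP-D3/TZVP in the gas phase (above the product as the data set optimised it on its own).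

Now I go item by item. On the breaking bond: the blind forecast of 2.00 Å for C6-O5 at the transition state is 0.27 Å longer than the calculated value. On the forming bond: the forecast of 2.25 Å for C6-C3 is 0.24 Å longer than the calculated value. On the position of the saddle point: the blind forecast that the transition state would be central holds: the saddle point is central. On the barrier: the blind forecast of 45.0 kcal/mol for the barrier in electronic energy at B3LYP-D3/TZVP in the gas phase (above the reactant as the data set optimised it on its own) lies 17.9 kcal/mol under the calculated value.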